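Student: How close can somebody come to this cycloaddition's barrier and saddle-point geometry from the drawn structures alone?

Let us begin with what the forecaster could see, and what not. It had the two drawn reactants, the drawn product, the list of bonds that change, and the method that was going to be used. It had no energy, no distance and no bond order from any calculation. The reaction as drawn is `Br[C:8]#[N+:4][O-:6].COC(=O)[C:2]#[C:9]C(C)(C)C>>COC(=O)[c:2]1[o:6][n:4][c:8](Br)[c:9]1C(C)(C)C`. To keep the names straight, partner A is `[O-:6][N+:4]#[C:8]Br`, which bears N4, O6 and C8, and partner B is `COC(=O)[C:2]#[C:9]C(C)(C)C`, which bears C2 and C9. Reading the drawing, C8-C9 forms and O6-C2 forms, so a five-membered ring closes in the product. C8 carries the bromine, C2 carries the ester group, and C9 carries the tert-butyl group.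

Now the reasoning. The forecaster reasoned that the bromine would draw electron density out of one molecule and that the ester group would do likewise in the other. It thought that neither side would therefore be a strong nucleophile, so the barrier should sit somewhat above that of an unsubstituted pair. The forecaster expected the tert-butyl group on C9 to get in the way of the approaching C8, which should stretch the forming carbon-carbon contact and should add something to the barrier. The forecaster argued that making an isoxazole ring should release a great deal of energy, so the transition state should be early and both new bonds should still be long there. It also expected the carbon-oxygen contact to be the longer of the two.

With the expectations on record, we can go through the computed results one question at a time, geometry first. At the optimised saddle point the reacting atoms form a ring of five, and the carbon-carbon contact shows a C8-C9 distance of 2.34 Å at the transition state. On this length, the forecast of 2.25 Å for C8-C9 is 0.09 Å shorter than the calculated value and counts as a hit. For scale, the finished ring has a C8-C9 distance of 1.45 Å at the product end of the path. The other contact comes out with an O6-C2 distance of 2.30 Å at the transition state. The forecast of 2.45 Å for O6-C2 is 0.15 Å longer than the calculated value and counts as a hit. In the product this bond ends with an O6-C2 distance of 1.35 Å at the product end of the path.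

Distances tell only part of how far the bonding has come, and bond orders are the other measure. A word on definitions: the charges are IAO charges and the bond orders are of Wiberg's kind, in the IAO basis, at B3LYP-D3(BJ)/def2-SVP. By that measure, C8-C9 has covered 20% of the way to its product bond order at the transition state, and O6-C2 has covered 16% of the way to its product bond order. The mean is also available: on average the two forming bonds stand at 18% of their change in bond order. As to where the saddle point lies on the way, the blind forecast that the transition state would be early holds: this is an early transition state.

That leaves the energy. One convention applies throughout: what follows is electronic energy at ωB97M-V/def2-TZVP on geometries from B3LYP-D3(BJ)/def2-SVP in the gas phase wherever nothing else is named, with each barrier counted from the separated molecules. The calculation can split the climb into what it costs to bend each molecule into its saddle-point form and what the two bent molecules get back from each other: the 14.1 kcal/mol of electronic energy to distort partner A, the 9.3 kcal/mol of electronic energy to distort partner B and the electronic interaction energy of -14.2 kcal/mol between them add up to the barrier of 9.2 kcal/mol in electronic energy above the separated molecules at B3LYP-D3(BJ)/def2-SVP in the gas phase. The overall change from reactants to product is a reaction energy of -86.1 kcal/mol in electronic energy between the separate, relaxed molecules of the two sides at ωB97M-V/def2-TZVP//B3LYP-D3(BJ)/def2-SVP in the gas phase. For the climb itself the calculation finds a barrier of 14.0 kcal/mol in electronic energy above the separated molecules at ωB97M-V/def2-TZVP//B3LYP-D3(BJ)/def2-SVP in the gas phase. Turning to the height, the blind forecast of 16.0 kcal/mol for the barrier in electronic energy above the separated molecules at ωB97M-V/def2-TZVP//B3LYP-D3(BJ)/def2-SVP in the gas phase lies 2.0 kcal/mol over the calculated value and counts as a hit.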